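`Clc1cccc([N:6]=[N+:7]=[N-:8])c1.C1CC1[C:1]#[CH:4]`

The azide sits on a benzene ring with a chlorine in the meta position: N6 carries that ring, and N8 is the free end of the azide. The alkyne has a cyclopropyl ring on C1 and a hydrogen on C4. The step as drawn is `Clc1cccc([N:6]=[N+:7]=[N-:8])c1.C1CC1[C:1]#[CH:4]>>Clc1cccc(-[n:6]2[n:7][n:8][cH:4][c:1]2C2CC2)c1`. As drawn, from left to right, this step is a 1,3-dipolar cycloaddition of an azide to an alkyne. The new bonds are N6-C1 and N8-C4. The product ring has five atoms, and the aryl group and the cyclopropyl group sit on neighbouring ring atoms.

The forecaster judged that neither partner was strongly activated. It reasoned that the cyclopropyl group would add no helpful conjugation. The forecaster expected the chlorine to help only a little. The forecaster concluded that the barrier would be an ordinary one for an unactivated pair. The forecaster expected the cyclopropyl group to come close to the aryl ring on the way up, and it reasoned that this would push the barrier toward the top of its range. The forecaster also expected a strongly negative reaction energy, with pi bonds traded for sigma bonds and the cumulated azide relieved. It thought the neighbouring groups in the product would trim that figure slightly.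

How high is the climb, then? Unless something else is named, barriers are counted from the separated molecules and given in electronic energy, in the gas phase, at ωB97M-V/def2-TZVP//B3LYP-D3(BJ)/def2-SVP. For this pair the calculation gives a barrier that comes to 19.1 kcal/mol above the separated molecules, in electronic energy at ωB97M-V/def2-TZVP//B3LYP-D3(BJ)/def2-SVP in the gas phase. The blind forecast of 27.0 kcal/mol for the barrier in electronic energy above the separated molecules at ωB97M-V/def2-TZVP//B3LYP-D3(BJ)/def2-SVP in the gas phase proved 7.9 kcal/mol too high.

With zero-point energy counted, the step has a barrier that comes to 19.7 kcal/mol above the separated molecules, in electronic energy with zero-point energy at ωB97M-V/def2-TZVP//B3LYP-D3(BJ)/def2-SVP in the gas phase. Enthalpy gives a barrier that comes to 19.4 kcal/mol above the separated molecules, in enthalpy at ωB97M-V/def2-TZVP//B3LYP-D3(BJ)/def2-SVP in the gas phase. Moving to free energy, the step shows a barrier that comes to 31.7 kcal/mol above the separated molecules, in free energy (harmonic, 1 atm) at ωB97M-V/def2-TZVP//B3LYP-D3(BJ)/def2-SVP in the gas phase. The treatment of the low modes then brings a barrier that comes to 33.0 kcal/mol above the separated molecules, in free energy (low modes after Grimme, 1 atm) at ωB97M-V/def2-TZVP//B3LYP-D3(BJ)/def2-SVP in the gas phase.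

The standard state is the reference concentration at which each molecule is counted in a free energy, and for dissolved molecules that reference is a molar concentration. On that footing the saddle point has a barrier that comes to 29.8 kcal/mol above the separated molecules, in free energy (harmonic, 1 M) at ωB97M-V/def2-TZVP//B3LYP-D3(BJ)/def2-SVP in the gas phase. With the low modes treated as well, the same saddle point has a barrier that comes to 31.1 kcal/mol above the separated molecules, in free energy (low modes after Grimme, 1 M) at ωB97M-V/def2-TZVP//B3LYP-D3(BJ)/def2-SVP in the gas phase.

Where does the step lead? The path ends with a reaction energy of -65.2 kcal/mol between the minima at the two ends of the path, in electronic energy at ωB97M-V/def2-TZVP//B3LYP-D3(BJ)/def2-SVP in the gas phase. The geometry method finds a reaction energy of -62.6 kcal/mol between the minima at the two ends of the path, in electronic energy at B3LYP-D3(BJ)/def2-SVP in the gas phase. The whole reaction has a reaction energy of -71.1 kcal/mol between the separate, relaxed molecules of the two sides, in electronic energy at ωB97M-V/def2-TZVP//B3LYP-D3(BJ)/def2-SVP in the gas phase. On the energy of the whole step, the blind forecast of -60.0 kcal/mol for the reaction energy in electronic energy between the separate, relaxed molecules of the two sides at ωB97M-V/def2-TZVP//B3LYP-D3(BJ)/def2-SVP in the gas phase proved 11.1 kcal/mol too high.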